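Start with the two molecules as drawn. In the diene `CC(C)(C)[C:9]1=[CH:8]C[CH:6]=[CH:4]1` the four carbons of the diene unit run C8, C9, C4, C6. A tert-butyl group sits on C9, an inner carbon of that unit, and C8, one of its two ends, stands right next to it. The other end, C6, carries no group, and neither does its neighbour C4. In the alkyne `N#C[C:7]#[CH:3]` the triple bond joins C7, which bears the cyano group, to C3, which bears a hydrogen.

Which bonds can form? Each end of the diene must find one carbon of the alkyne, and there are two ways to pair them. The meta path joins C8 to C7 and C6 to C3: `CC(C)(C)[C:9]1=[CH:8]C[CH:6]=[CH:4]1.N#C[C:7]#[CH:3]>>CC(C)(C)[C:9]1=[CH:4][C@@H:6]2C[C@H:8]1[C:7](C#N)=[CH:3]2`. The para path joins C8 to C3 and C6 to C7: `CC(C)(C)[C:9]1=[CH:8]C[CH:6]=[CH:4]1.N#C[C:7]#[CH:3]>>CC(C)(C)[C:9]1=[CH:4][C@H:6]2C[C@@H:8]1[CH:3]=[C:7]2C#N`. Each path forms two new bonds, and on each the reacting atoms form a ring of six atoms at the transition state. In both products C9-C4 rises to a double bond, while C8-C9 and C4-C6 each drop to a single bond and C3-C7 drops from a triple to a double bond. C7, the carbon with the cyano group, ends up bonded to C8 in the meta product and to C6 in the para product.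

What could one expect of the two pairings? From the structures alone the forecaster reasoned that the alkyl group on C9 would raise the electron density most at the adjacent C8. It reasoned that C3 would be the more electrophilic end of the alkyne. The forecaster argued that the best orbital match would then pair C8 with C3 and C6 with C7. The forecaster expected that the para path would have the lower barrier.

Unless something else is named, an energy here is an electronic energy at ωB97M-V/def2-TZVP on geometries from B3LYP-D3(BJ)/def2-SVP in the gas phase and a barrier is counted from the separated molecules. The blind forecast that the para path would have the lower barrier does not hold: the barrier in electronic energy above the separated molecules at ωB97M-V/def2-TZVP//B3LYP-D3(BJ)/def2-SVP in the gas phase on the meta path, 14.8 kcal/mol, and that on the para path, 15.6 kcal/mol, are about the same.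

Now to the bonds at each saddle point. Bond orders are Wiberg bond orders in the IAO basis, at B3LYP-D3(BJ)/def2-SVP. The optimised meta structure shows lengths of 2.46 Å for C8-C7 and 2.07 Å for C6-C3 at the meta transition state. In bond-order terms, C8-C7 stands at 23% of its change in bond order, and C6-C3 stands at 41% of its change in bond order.

The para path uses the same two ends of the diene, with C3 and C7 trading partners. Its optimised structure shows lengths of 2.03 Å for C8-C3 and 2.56 Å for C6-C7 at the para transition state. Here C8-C3 stands at 43% of its change in bond order, and C6-C7 stands at 20% of its change in bond order.

Where does this leave the two barriers? The barrier in electronic energy above the separated molecules at ωB97M-V/def2-TZVP//B3LYP-D3(BJ)/def2-SVP in the gas phase of the para path and that of the meta path lie 0.8 kcal/mol apart, which counts as about the same. The meta path and the para path lie too close to name a winner.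

What, then, sets the two structures apart? Compare the two new bonds within each one. At the meta transition state, C8-C7 is less advanced than C6-C3, whereas at the para transition state, C8-C3 is further along than C6-C7.

How far along the whole path do these structures stand? The transition state is early in both paths.

The two products are isomers, told apart by the seat of the cyano group. For the overall step, the reaction energy in electronic energy between the separate, relaxed molecules of the two sides at ωB97M-V/def2-TZVP//B3LYP-D3(BJ)/def2-SVP in the gas phase on the meta path, -42.6 kcal/mol, and that on the para path, -42.2 kcal/mol, are about the same.

The barriers can also be read at a second level: the barrier in electronic energy above the separated molecules at B3LYP-D3(BJ)/def2-SVP in the gas phase on the meta path, 8.8 kcal/mol, and that on the para path, 9.3 kcal/mol, are about the same.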